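An aryl group sits on one of the four reacting carbons, and the other three carry hydrogen alone, as the reaction drawn here shows: `Clc1cccc([C@H:7]2[CH:8]=[CH:3][CH2:4]2)c1>>Clc1cccc(/[CH:7]=[CH:8]/[CH:3]=[CH2:4])c1`. The step drawn here, read from left to right, is an electrocyclic ring opening of a cyclobutene. The reactant is a four-membered carbon ring holding one double bond, between C8 and C3. Going round the ring, the atoms run C7, C8, C3, C4, and C4 closes back onto C7. C7 is the one substituted ring carbon and a stereocentre as drawn: it bears a hydrogen and a benzene ring with chlorine meta to the point of attachment. C8 and C3 each bear one hydrogen, and C4 is a methylene carbon with two. The chlorine stands on the arene and on none of the reacting atoms. The arene is bonded directly to C7, so it stands at one end of the bond that breaks.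

C7-C4 breaks, and the ring is lost. C7-C8 rises to a double bond, C3-C4 rises to a double bond, and C8-C3 drops to a single bond. One bond is broken outright and none forms; the other three changes are changes of order. Reactant and product are isomers, with no atom gained or lost. The product is an open-chain diene: C7 now bears the arene and one hydrogen on a double bond drawn trans, its stereocentre is gone, and C4 is a terminal methylene end.

Gas phase, electronic energies, barriers from the reactant at its lowest located minimum; the geometries come from B3LYP-D3(BJ)/def2-SVP. The barrier of this step: 27.6 kcal/mol at B3LYP-D3(BJ)/def2-SVP; 31.5 kcal/mol at ωB97M-V/def2-TZVP; the move, +3.9 kcal/mol. Over 208 steps of the class, computed alike, that change has a median of +3.4 kcal/mol; its middle eight tenths run from +1.7 kcal/mol to +4.7 kcal/mol: this step lies inside that span. The barrier at B3LYP-D3(BJ)/def2-SVP with the class's median added came within 1.7 kcal/mol of the barrier at ωB97M-V/def2-TZVP in eight of ten or more of these steps: allow for as much on a next step of the class. Held against this step: the sum, 31.0 kcal/mol, lies 0.5 kcal/mol from the barrier at ωB97M-V/def2-TZVP, 31.5 kcal/mol: inside the allowance.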